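`N#Cc1ccc([N:1]=[N+:9]=[N-:4])cc1.CC(=O)[C:7]#[CH:6]`

Trust only what the drawing shows. Two bonds have to be made, N1-C7 and N4-C6, in `N#Cc1ccc([N:1]=[N+:9]=[N-:4])cc1.CC(=O)[C:7]#[CH:6]>>CC(=O)[c:7]1[n:1](-c2ccc(C#N)cc2)[n:9][n:4][cH:6]1`. No drawn bond has to break outright. As drawn, from left to right, this step is a 1,3-dipolar cycloaddition of an azide to an alkyne.

Check each label against its atom. N1 carries the benzene ring with the cyano group. N9 stands in the middle of the azide with its formal positive charge, and N4 is the terminal nitrogen with the formal negative charge. On the alkyne, C7 carries the acetyl group and C6 carries the hydrogen. C7-C6 is drawn as a triple bond and N9-N4 as a double bond. Both new bonds join a nitrogen to a carbon. Read around the drawn product and the atoms run C7, N1, N9, N4, C6, and back to C7. N1 and C7 are neighbours there, so the two ring atoms with substituents sit side by side. The drawn product holds a new five-membered ring: the azide supplies three of its atoms and the alkyne two. The cyano and acetyl groups stand the same on both sides of the arrow.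

Distances and heights lie outside any drawing, so the calculation has to speak. For what comes, unless the sentence names something else, read every energy as electronic energy at B3LYP-D3(BJ)/def2-SVP in the gas phase and every barrier as measured from the complex of the two partners. Further, bond orders are Wiberg bond orders in the IAO basis and charges are IAO charges.

Look at N1 and C7, then at N4 and C6. How far apart does the calculation find them near the start of the stretch? 1% of the way along the stretch of the path in which the bonds change, the electronic energy at B3LYP-D3(BJ)/def2-SVP in the gas phase lies 10.9 kcal/mol above the complex of the two partners; N1-C7 measures 2.51 Å (bond order 0.06), N4-C6 measures 2.49 Å (0.07).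

That leaves the summit. Where does the transition state lie? The transition state lies at 30% of the stretch of the path in which the bonds change. How high is that saddle point? The calculation finds a barrier of 17.8 kcal/mol in electronic energy above the complex of the two partners at B3LYP-D3(BJ)/def2-SVP in the gas phase. Beside it stands a barrier of 23.0 kcal/mol in electronic energy above the complex of the two partners at ωB97M-V/def2-TZVP//B3LYP-D3(BJ)/def2-SVP in the gas phase.

Now N1-C7 and N4-C6 at that saddle point: how far have they changed, taken as a pair? At the transition state the two forming bonds stand, on average, at 22% of their change in bond order; under 40% counts as early and over 60% as late, so it is early; the per cent of the stretch measures something else, the place on the way. Along the path the bonds change in one stage.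

Take N1-C7 and N4-C6 once more. What do they measure near the close of the stretch? 97% of the way along the stretch of the path in which the bonds change, the electronic energy at B3LYP-D3(BJ)/def2-SVP in the gas phase lies 47.9 kcal/mol below the complex of the two partners; N1-C7 measures 1.50 Å (bond order 1.12), N4-C6 measures 1.37 Å (1.31). At 97% of that stretch the path is not yet at its end: the energy there lies 17.1 kcal/mol above the minimum at the product end of the path. The calculation gives a reaction energy of -65.0 kcal/mol in electronic energy between the minima at the two ends of the path at B3LYP-D3(BJ)/def2-SVP in the gas phase.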